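The bonds to be made and broken are read from the reaction as drawn, `Fc1cccc([C:3]([CH:1]=[C:9]=[O:4])=[O:7])c1.C[C:10]#[CH:5]>>C[c:10]1[c:9](=[O:4])[cH:1][c:3](-c2cccc(F)c2)[o:7][cH:5]1`. Two bonds have to be made, O7-C5 and C9-C10, and no bond is lost outright; every other change is a change of bond order among the atoms that these two new bonds link. As drawn, from left to right, this step is a [4+2] cycloaddition of an alpha-oxoketene with an alkyne to a 4H-pyran-4-one.

The alpha-oxoketene `[O:4]=[C:9]=[CH:1][C:3](=[O:7])c1cccc(F)c1` holds a chain of four atoms, O7, C3, C1 and C9. O7 is double-bonded to C3, C3 is single-bonded to C1, and C1 is double-bonded to C9, which also carries a double bond to O4. C3 bears a fluorophenyl group, with the fluorine meta to the ring carbon attached to C3. C1 bears one hydrogen. C9 bears no hydrogen and no carbon substituent beyond C1.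

The alkyne `[CH:5]#[C:10]C` is propyne, with a triple bond between C5 and C10. C5 is the terminal carbon and bears one hydrogen; C10 bears the methyl group.

The two ends of the chain, O7 and C9, are the atoms that meet the alkyne. O7 bonds to the hydrogen-bearing carbon C5, and C9 bonds to the methyl-bearing carbon C10. The product `C[c:10]1[cH:5][o:7][c:3](-c2cccc(F)c2)[cH:1][c:9]1=[O:4]` therefore contains a six-membered ring made up of C10, C9, C1, C3, O7 and C5. In this ring the methyl group on C10 stands next to the carbonyl carbon C9, and the fluorophenyl group on C3 stands next to the ring oxygen O7. O4 stays outside the ring as the carbonyl oxygen on C9.

Reading the drawn bonds of the product against those of the two reactants gives the remaining changes. O7-C3 drops to a single bond. C3-C1 rises to a double bond. C1-C9 drops to a single bond. C5-C10 drops to a double bond. O4-C9 is drawn as a double bond in the reactant and in the product.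

Counted from the complex of the two partners, the energies are electronic, at B3LYP-D3(BJ)/def2-SVP in the gas phase; how far a bond has come is measured by the share made of its change in Wiberg bond order from end to end of the path. The step has a barrier of 21.3 kcal/mol and a reaction energy of -57.6 kcal/mol. At the saddle point O7-C5 measures 2.19 Å (bond order 0.19) and C9-C10 measures 2.10 Å (bond order 0.33). 24%: so far, on the mean, the two forming bonds have come at the saddle point; over 244 steps of the class, computed alike, the median is 24%, and the middle eight tenths run from 15% to 27%: this step lies inside that span. Of these steps the half with a reaction energy of -58.4 kcal/mol or under has its saddle points at a median of 23%, the other half at 25%: in this class the bonds have come less far at the saddle points of the more downhill steps; this step is of the less downhill half. Beside two other classes computed alike, from the most downhill on, each with its median reaction energy and the median of how far the bonds have come at its saddle points: this step's class, 244 steps: -58.4 kcal/mol, 24%; a retro-Diels-Alder loss of dinitrogen from a 3,6-dihydropyridazine to a diene, 337 steps: -31.5 kcal/mol, 39%; a Diels-Alder reaction of an azine with an alkene, 221 steps: -6.9 kcal/mol, 42%. Of every 100 steps of this step's class 0 have the bond in O7-C5's place further along at the saddle point, 67 the one in C9-C10's place, and in 33 the two are level or no call can be made; for this step no call can be made. In this step's class the bonds have come within 9 points of the class's median in eight of ten or more of the steps: so much to allow for on a next step of the class; less far the more downhill that next step is. At the more reliable ωB97M-V/def2-TZVP the median reaction energy for the Diels-Alder reaction of an azine with an alkene would be about -13 kcal/mol in place of -6.9 kcal/mol.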